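`[CH3:7][OH:9].N#Cc1ccc(C[CH:1]=[O:5])cc1>>[CH2:7]=[O:9].N#Cc1ccc(C[CH2:1][OH:5])cc1`

`[CH3:7][OH:9].CC(C)OC[CH:1]=[O:5]>>[CH2:7]=[O:9].CC(C)OC[CH2:1][OH:5]`

The two reactions shown share their class: either one, taken from left to right as drawn, is an uncatalysed transfer of two hydrogens from an alcohol to a carbonyl group.

A single group tells the two structures apart: the 4-cyanophenyl member carries a 4-cyanophenyl ring where the isopropoxy member carries an isopropoxy group. On the left-hand side of each reaction stand methanol and an aldehyde. The aldehyde carbon is C1 and its oxygen O5; the methanol carbon is C7 and its oxygen O9, with H7 bonded to C7 and H9 bonded to O9. On the right-hand side stand formaldehyde, made up of C7 and O9, and a primary alcohol in which C1 bears O5. The right-hand side of both reactions has two bonds that the left-hand side lacks: H7-C1 and H9-O5. Two bonds of the left-hand side are gone: H7-C7 and O9-H9. C1-O5 drops to a single bond, and C7-O9 rises to a double bond. The changed group stands on none of these atoms. It is bonded to the methylene carbon next to C1, one atom away from C1, in the aldehyde on the left-hand side and in the alcohol on the right-hand side alike. The atom that joins it to that methylene carbon is a ring carbon in the 4-cyanophenyl member and the ether oxygen in the isopropoxy member.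

Reaction energies are ranked with their signs, the more negative being the lower, and not ranked at 1.0 kcal/mol or less apart; reactants and products keep the structures optimised at B3LYP-D3(BJ)/def2-SVP, where their harmonic frequencies are computed as well; neither the level nor the medium changes: each number is a reaction energy at B3LYP-D3(BJ)/def2-SVP in the gas phase; for both members the reaction energy is taken between the separate, relaxed molecules of the two sides, right-hand side less left-hand side; a molecule's zero-point-corrected energy takes in, beside the electronic energy, the energy that its harmonic vibrations keep at absolute zero.

For the reaction energy in electronic energy the calculation returns 2.6 kcal/mol for the 4-cyanophenyl member and 0.4 kcal/mol for the isopropoxy member: the isopropoxy member is lower in reaction energy by 2.2 kcal/mol.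

Taken in the zero-point-corrected energy, the reaction energy is 2.7 kcal/mol in the 4-cyanophenyl member's case and 0.6 kcal/mol in the isopropoxy member's; the two differ by 2.1 kcal/mol, with the isopropoxy member the lower.

Run the isopropoxy member's reaction forwards and the 4-cyanophenyl member's backwards, on paper: the energy of that exchange is the isopropoxy member's reaction energy less the 4-cyanophenyl member's.

The shifts from electronic energy to the zero-point-corrected energy are +0.1 kcal/mol (the 4-cyanophenyl member) and +0.2 kcal/mol (the isopropoxy member): the difference goes from -2.2 kcal/mol to -2.1 kcal/mol, a change of 0.1 kcal/mol.

In this class, where 242 pairs of 215 reactions are counted, the median shift of a reaction energy is 0.3 kcal/mol in size, the median change of a difference 0.2 kcal/mol; eight in ten differences change by 0.4 kcal/mol or less; ranking is possible in electronic energy for 153 pairs: in the zero-point-corrected energy the ranking comes out the same in 145, opposite in none, too close to call in 8; this pair was itself counted.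

For one more pair from the class, estimate the difference in the zero-point-corrected energy by the one in electronic energy; eight times out of ten the two lie within 0.4 kcal/mol; the ranking is kept in 145 of 153 ranked pairs; one reaction energy alone shifts by 0.3 kcal/mol in the median, more than the 0.2 kcal/mol of a difference but short of double; the accuracy of the harmonic treatment is not what these counts test.

For this pair the rule is off by 0.1 kcal/mol, a miss within the 0.4 kcal/mol that covers eight pairs in ten; in electronic energy as in the zero-point-corrected energy, the lower reaction energy belongs to the isopropoxy member.

How often such an estimate holds was counted on some computed cases of the class; for further cases it may hold less often.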